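What can be trusted before any calculation is the drawing. The diene `CC[C:6]([CH:3]=[CH2:9])=[CH2:2]` carries an ethyl group on C6, an inner carbon bound to the methylene end C2. The other end of the diene is C9, joined to C6 through C3. The lactone `O=C1OC[CH:1]=[CH:8]1` has its double bond between C1 and C8. C8 is bound to the carbonyl carbon of the ring, and C1 to the ring methylene, which in turn is bound to the ring oxygen.

Which ends can meet? There are two pairings. On the para paths, C9-C8 and C2-C1 form, as in `CC[C:6]([CH:3]=[CH2:9])=[CH2:2].O=C1OC[CH:1]=[CH:8]1>>CC[C:6]1=[CH:3][CH2:9][C@H:8]2C(=O)OC[C@H:1]2[CH2:2]1`. On the meta paths, C9-C1 and C2-C8 form, as in `CC[C:6]([CH:3]=[CH2:9])=[CH2:2].O=C1OC[CH:1]=[CH:8]1>>CC[C:6]1=[CH:3][CH2:9][C@H:1]2COC(=O)[C@H:8]2[CH2:2]1`. In both pairings C6-C2 drops to a single bond, C9-C3 drops to a single bond, C8-C1 drops to a single bond and C3-C6 rises to a double bond. The reacting atoms form a ring of six atoms at the transition state, and each pairing goes by two names, endo and exo. That makes four paths: exo para, endo meta, endo para and exo meta.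

From the structures alone, what order of barriers could one defend? The forecaster reasoned that the ethyl group would push density onto C2 more than onto C9, and that the carbonyl would pull density from C8 and leave C1 the poorer carbon. It reasoned that pairing C2 with C1 should place each para path below its meta counterpart. The forecaster expected that the endo paths would beat the exo paths in both pairings, through contact of the lactone carbonyl with the forming diene system. It judged that the endo preference would slightly outweigh the para preference. It expected that the barriers would rise from endo para through endo meta and exo para to exo meta.

Energies are given in electronic energy at ωB97M-V/def2-TZVP//B3LYP-D3(BJ)/def2-SVP in the gas phase, unless something else is named, and a barrier is counted from the separated molecules. On the order of the four barriers, the blind forecast that the barriers would rise in the order the endo para path, the endo meta path, the exo para path and the exo meta path holds as far as the calculation tells them apart: in rising order of the barrier in electronic energy above the separated molecules at ωB97M-V/def2-TZVP//B3LYP-D3(BJ)/def2-SVP in the gas phase: the endo meta path, 19.1 kcal/mol, and the endo para path, 19.5 kcal/mol, about the same; the exo para path, 20.6 kcal/mol, and the exo meta path, 20.9 kcal/mol, about the same.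

How wide is the whole band? The calculation gives a range of 1.8 kcal/mol between the lowest and the highest value of the barrier in electronic energy above the separated molecules at ωB97M-V/def2-TZVP//B3LYP-D3(BJ)/def2-SVP in the gas phase in the series. Do the two endo paths separate? The barrier in electronic energy above the separated molecules at ωB97M-V/def2-TZVP//B3LYP-D3(BJ)/def2-SVP in the gas phase of the endo meta path and that of the endo para path lie 0.4 kcal/mol apart, which counts as about the same. The endo meta path and the endo para path lie too close to name a winner. And the exo paths, set against the endo meta path? The barrier in electronic energy above the separated molecules at ωB97M-V/def2-TZVP//B3LYP-D3(BJ)/def2-SVP in the gas phase of the exo para path lies 1.5 kcal/mol above that of the endo meta path. Beside that, the barrier in electronic energy above the separated molecules at ωB97M-V/def2-TZVP//B3LYP-D3(BJ)/def2-SVP in the gas phase of the exo meta path lies 1.8 kcal/mol above that of the endo meta path.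

The structures at the saddle points come next, and the terms must be fixed for them: bond orders are Wiberg bond orders in the IAO basis and charges are IAO charges, at B3LYP-D3(BJ)/def2-SVP. The transition state is early in all four paths. How far have the two forming bonds come? In the para pairing, on average the two forming bonds stand at 35% of their change in bond order at the transition state of the exo para path, and on average the two forming bonds stand at 35% of their change in bond order at the transition state of the endo para path. In the meta pairing, on average the two forming bonds stand at 34% of their change in bond order at the transition state of the endo meta path, and on average the two forming bonds stand at 34% of their change in bond order at the transition state of the exo meta path. How evenly do the two forming bonds share that change? The para pairing shows a synchronicity of 0.85 at the transition state of the exo para path and a synchronicity of 0.84 at the transition state of the endo para path. The meta pairing shows a synchronicity of 0.86 at the transition state of the endo meta path and a synchronicity of 0.89 at the transition state of the exo meta path.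

Do the paths differ at the diene end that all four share? At that atom, in rising order of the charge on C9 at the transition state: the endo meta path, -0.26 e, and the exo meta path, -0.26 e, about the same; the endo para path, -0.23 e, and the exo para path, -0.23 e, about the same.

What reaction energy do the four products come to? In rising order of the reaction energy in electronic energy between the separate, relaxed molecules of the two sides at ωB97M-V/def2-TZVP//B3LYP-D3(BJ)/def2-SVP in the gas phase: the endo para path, -44.5 kcal/mol, and the exo para path, -44.5 kcal/mol, and the endo meta path, -44.4 kcal/mol, and the exo meta path, -44.4 kcal/mol, about the same.

One more thing has to be checked: how do the barriers read at the level that supplied the geometries? There stands a barrier of 11.9 kcal/mol in electronic energy above the separated molecules at B3LYP-D3(BJ)/def2-SVP in the gas phase on the endo meta path. Next comes a barrier of 12.5 kcal/mol in electronic energy above the separated molecules at B3LYP-D3(BJ)/def2-SVP in the gas phase on the endo para path. Beside these stand a barrier of 13.9 kcal/mol in electronic energy above the separated molecules at B3LYP-D3(BJ)/def2-SVP in the gas phase on the exo para path and a barrier of 13.9 kcal/mol in electronic energy above the separated molecules at B3LYP-D3(BJ)/def2-SVP in the gas phase on the exo meta path.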